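The bonds to be made and broken are read from the drawn reaction, `n1nc(SCC(=O)OCCC)[nH]c1NC(=O)c1ccc(cc1)-[c:3]1[n:10][n:7][c:2]([n:5][n:4]1)C.[CH2:1]=[CH:8]OC>>O=C(Nc1[nH]c(nn1)SCC(OCCC)=O)c1ccc([C@:3]23[N:4]=[N:5][C@@:2]([C@H:8]([CH2:1]2)OC)(C)[N:7]=[N:10]3)cc1`. C3-C1 and C2-C8 form as new bonds, and no bond breaks outright. In kind, the step is a cycloaddition of an alkene to a tetrazine, as far as the bicycle that still holds nitrogen. C1-C8 becomes a single bond. In the ring, C3-N10 and C3-N4 drop to single bonds, and N7-C2 and C2-N5 do likewise. N10-N7 and N5-N4 rise to double bonds.

The reacting atoms do not carry the same groups. C3 bears the benzene ring with its amide chain, and C2 bears a methyl group. On the alkene side, C8 bears the methoxy group, and C1 is the methylene end. C3-C1 therefore joins the aryl-bearing ring carbon to the methylene end, while C2-C8 joins the methyl-bearing ring carbon to the methoxy-bearing carbon. Two questions arise from this. Do the two new bonds stand at the same distance in the transition state? And do the ring bonds around C3 and C2 show the same degree of change? The origin of both energies and geometries is a neural network potential named OrbMol v2. The potential stands in for ωB97M-V/def2-TZVPD. A small network trained on similar steps at the potential's target DFT level corrected both geometries and energies.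

On the first question, the transition state shows lengths of 1.99 Å for C3-C1 and 2.21 Å for C2-C8 in the transition structure. In the product, the same bonds measure C3-C1 at 1.55 Å at the path's end and C2-C8 at 1.56 Å at the product end. Distances alone give only part of the description of bonding. Here, GFN2-xTB provided the Wiberg bond orders and the charges. The new bonds carry a bond order of 0.41 for C3-C1 at the saddle point and a bond order of 0.25 for C2-C8, and the alkene bond of the ether carries a bond order of 1.43 for C1-C8.

Now the ring. Around C3 the calculation shows a bond order of 1.19 for C3-N10 and a bond order of 1.17 for C3-N4. Around C2 it has a bond order of 1.24 for N7-C2 and a bond order of 1.24 for C2-N5. Between the nitrogen atoms stand a bond order of 1.54 for N10-N7 and a bond order of 1.56 for N5-N4.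

In which direction does charge move between the two molecules? In this structure, the methyl vinyl ether has given up electron density at the saddle point, and the substrate has taken up electron density at the transition state.

How high is the barrier, and where does the step finish in energy? For these numbers, values are gas-phase electronic energy, counted from the separated molecules. The climb comes out as a barrier of 15.0 kcal/mol. For the step as a whole, the calculation shows an energy of reaction of -17.1 kcal/mol, between the separated, relaxed molecules of both sides. The barrier is that of one initial conformer.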